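What can be read off the drawing alone? The reactant `C=[C:9](O)[C:7](=[O:1])/[C:5](O)=[C:3](\C)N` carries a carbonyl carbon C7, doubly bonded to O1, between two enol units. On one side stands C9, which bears a hydroxyl group and a terminal methylene. On the other side stands C5, also with a hydroxyl group, doubly bonded to C3, and C3 carries a methyl and an amino group. The product `C=[C:9](O)[C@@:3](C)(N)[C:5](O)=[C:7]=[O:1]` has C9 attached to C3, now a carbon with four single bonds, while C5, C7 and O1 make up a ketene.

Which bonds have to change? C9-C3 forms. C7-C9 breaks. C5-C3 drops to a single bond, and C7-C5 rises to a double bond. The hydroxyvinyl group thus moves from one end of the chain C7, C5, C3 to the other, and at the transition state C9, C7, C5 and C3 form a ring of four atoms, with O1 outside it.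

What would somebody say who has only these drawings? The forecaster reasoned that a strong bond between two trigonal carbons must be cut with scant help from the neighbouring groups, so the shift should be costly. It reasoned that the product gives up the conjugated system for a ketene and a quaternary carbon, so the step should run uphill. From that the forecaster inferred a late transition state, and it expected the cleavage of the old bond to run ahead of the closing of the new one. The forecaster thought that no intermediate could intervene between the two bond changes, so the path should run in a single stage.

Two conventions have to be fixed at this point. On energies: unless something else is named, an energy here is an electronic energy at B3LYP-D3(BJ)/def2-SVP in the gas phase, and a barrier is counted from the minimum at the reactant end of the path. On the electronic measures, the bond orders are of Wiberg's kind, in the IAO basis and the charges are IAO charges.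

Where do the atoms stand at the start of the stretch, and what has been paid there? In the calculation, at 1% of the stretch of the path in which the bonds change the electronic energy at B3LYP-D3(BJ)/def2-SVP in the gas phase is 44.7 kcal/mol above the minimum at the reactant end of the path, with C9-C3 at 2.52 Å (bond order 0.03), C7-C9 at 1.55 Å (0.89). The thing to look at next is the pair of distances from C9, one to C7 and one to C3, close to the top. There, at 49% of that stretch the energy is 68.8 kcal/mol, with C9-C3 at 2.08 Å (bond order 0.34), C7-C9 at 1.82 Å (0.56).

How high is the top itself? The path's summit amounts to a 69.7 kcal/mol barrier in electronic energy above the minimum at the reactant end of the path at B3LYP-D3(BJ)/def2-SVP in the gas phase. A single-point check on the same geometry yields a 71.4 kcal/mol barrier in electronic energy above the minimum at the reactant end of the path at ωB97M-V/def2-TZVP//B3LYP-D3(BJ)/def2-SVP in the gas phase. On the height, the blind forecast of 45.0 kcal/mol for the barrier in electronic energy above the minimum at the reactant end of the path at B3LYP-D3(BJ)/def2-SVP in the gas phase came out 24.7 kcal/mol too low.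

Where along the stretch does that summit lie? The calculation finds that the transition state comes at 55% of the stretch of the path in which the bonds change. The blind forecast that the transition state would be late does not hold: judged by how far the bond changes have come, the transition state is central.

How many stages does the path have? As for its shape, the forecast that the path would run in one stage holds: the path has a single stage.

What remains is the sequence of the two sigma bonds. For the new bond, C9-C3 is half changed at 58% of the stretch of the path in which the bonds change, and for the old one, C7-C9 is half changed at 54% of that stretch. Regarding that sequence: the blind forecast that C7-C9 would change before C9-C3 along the path stays open: the calculation does not settle it.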